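`C[Si](C)(C)[CH:3]=[N+:2]=[N-:1].C[C:5]#[CH:8]`

Student: What happens along the path when this silyl-bearing diazo compound meets propyne?

Tutor: Begin with the ring of five atoms in which the bonds change: C3, N2, N1, C5 and C8. Here is the reaction as drawn: `C[Si](C)(C)[CH:3]=[N+:2]=[N-:1].C[C:5]#[CH:8]>>C[Si](C)(C)[C@@H:3]1[N:2]=[N:1][C:5](C)=[CH:8]1`. As drawn, from left to right, this step is a 1,3-dipolar cycloaddition of a diazo compound to an alkyne.

The diazo compound is `C[Si](C)(C)[CH:3]=[N+:2]=[N-:1]`, and the alkyne is `C[C:5]#[CH:8]`. In the diazo compound, C3 carries the trimethylsilyl group and one hydrogen. C3 is joined to N2, and N2 is joined to the end nitrogen N1, which has no other neighbour. In the alkyne, C5 carries the methyl group and C8 carries the terminal hydrogen, and a triple bond joins the two.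

Now read the ring off the product, `C[Si](C)(C)[C@@H:3]1[N:2]=[N:1][C:5](C)=[CH:8]1`: C3 is bonded to C8, C8 to C5, C5 to N1, N1 to N2, and N2 back to C3. Two bonds form, C3-C8 on one side and N1-C5 on the other. C3-N2 drops to a single bond. C8-C5 goes from a triple bond to a double bond. The silyl group stays on C3, and the methyl group stays on C5. So we have two gaps to watch, C3-C8 and N1-C5.

Two conventions for all that comes next. Energies are given in electronic energy at B3LYP-D3(BJ)/def2-SVP in the gas phase and a barrier is counted from the complex of the two partners, unless something else is named. Also, the charges are IAO charges and the bond orders are of Wiberg's kind, in the IAO basis.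

Take C3-C8 and N1-C5 in the calculation: once 1% of the stretch of the path in which the bonds change lies behind, the electronic energy at B3LYP-D3(BJ)/def2-SVP in the gas phase has come to 10.8 kcal/mol above the complex of the two partners; C3-C8 measures 2.58 Å (bond order 0.07), N1-C5 measures 2.60 Å (0.06).

Where does the transition state lie on this stretch? 30% of the stretch of the path in which the bonds change lies before the transition state.

How high is it? The path has a barrier of 19.6 kcal/mol in electronic energy above the complex of the two partners at B3LYP-D3(BJ)/def2-SVP in the gas phase. Beside it stands a barrier of 22.4 kcal/mol in electronic energy above the complex of the two partners at ωB97M-V/def2-TZVP//B3LYP-D3(BJ)/def2-SVP in the gas phase.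

What do C3-C8 and N1-C5 measure at the transition state? Once 30% of the stretch of the path in which the bonds change lies behind, the electronic energy at B3LYP-D3(BJ)/def2-SVP in the gas phase has come to 19.6 kcal/mol above the complex of the two partners; C3-C8 measures 2.22 Å (bond order 0.33), N1-C5 measures 2.30 Å (0.26).

How far have the bond changes come at the transition state? Judged by how far the bond changes have come at the transition state, 26% on average (under 40% early, over 60% late), the transition state is early; the per cent of the stretch says where it lies on the way, which is another measure.

Along C3-C8 and N1-C5, the path has a single stage.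

Return to C3-C8 and N1-C5: once 96% of the stretch of the path in which the bonds change lies behind, the electronic energy at B3LYP-D3(BJ)/def2-SVP in the gas phase has come to 41.5 kcal/mol below the complex of the two partners; C3-C8 measures 1.52 Å (bond order 1.04), N1-C5 measures 1.54 Å (1.03).

At 96% of that stretch the path is not yet at its end: the energy there lies 8.7 kcal/mol above the minimum at the product end of the path. The calculation finds a reaction energy of -50.2 kcal/mol in electronic energy between the minima at the two ends of the path at B3LYP-D3(BJ)/def2-SVP in the gas phase.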